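`O=[S@@:4]1[CH2:6][C:1](c2ccoc2)=[CH:9][CH2:2][O:8]1`

The ring as drawn holds six atoms: S4, C6, C1, C9, C2 and O8. S4 bears a doubly bonded oxygen, and it is joined to O8 and to the methylene C6. C1 carries a furan ring and is double-bonded to C9, while C2 is a methylene joined to O8. What does the drawing ask of these atoms? The reaction reads `O=[S@@:4]1[CH2:6][C:1](c2ccoc2)=[CH:9][CH2:2][O:8]1>>O=[S:4]=[O:8].c1cc([C:1](=[CH2:6])[CH:9]=[CH2:2])co1`. Two bonds break, C6-S4 and C2-O8. The drawing also asks that C1-C9 drops to a single bond, that C6-C1 rises to a double bond, that C9-C2 rises to a double bond and that O8-S4 rises to a double bond. As drawn, from left to right, this step is a retro-hetero-Diels-Alder loss of sulfur dioxide from a sultine to a diene.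

What could be argued from the structures alone? One would expect the sulfur-carbon bond at C6 to be weak, and the oxygen-carbon bond at C2 should stretch easily. The forecaster concluded that the two bonds should give way easily. The forecaster reasoned that sulfur dioxide would gain one strong sulfur-oxygen double bond, while two sigma bonds would be lost. The balance should be uphill in electronic energy. Conjugation with the furan ring should trim that a little.

Before any number, the convention has to be fixed. What follows is electronic energy at ωB97M-V/def2-TZVP on geometries from B3LYP-D3(BJ)/def2-SVP in the gas phase wherever nothing else is named, with each barrier counted from the reactant at its lowest located minimum. The path computed for this step runs through the exo saddle point, though the endo one is lower in energy. The saddle point carries a 25.5 kcal/mol barrier in electronic energy above the reactant at its lowest located minimum at ωB97M-V/def2-TZVP//B3LYP-D3(BJ)/def2-SVP in the gas phase. The blind forecast of 22.0 kcal/mol for the barrier in electronic energy above the reactant at its lowest located minimum at ωB97M-V/def2-TZVP//B3LYP-D3(BJ)/def2-SVP in the gas phase came out 3.5 kcal/mol too low.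

Is bare electronic energy the right measure, though? Zero-point energy is the vibrational energy that a molecule keeps even at absolute zero. With it included, the climb comes out as a 23.6 kcal/mol barrier in electronic energy with zero-point energy above the reactant at its lowest located minimum at ωB97M-V/def2-TZVP//B3LYP-D3(BJ)/def2-SVP in the gas phase. Enthalpy is the next question, and it brings a 23.8 kcal/mol barrier in enthalpy above the reactant at its lowest located minimum at ωB97M-V/def2-TZVP//B3LYP-D3(BJ)/def2-SVP in the gas phase. Free energy then stands at a 23.5 kcal/mol barrier in free energy (harmonic, 1 atm) above the reactant at its lowest located minimum at ωB97M-V/def2-TZVP//B3LYP-D3(BJ)/def2-SVP in the gas phase. What of the low modes? For these there is a 23.5 kcal/mol barrier in free energy (low modes after Grimme, 1 atm) above the reactant at its lowest located minimum at ωB97M-V/def2-TZVP//B3LYP-D3(BJ)/def2-SVP in the gas phase. The standard state remains to be checked, and here stand a 23.5 kcal/mol barrier in free energy (harmonic, 1 M) above the reactant at its lowest located minimum at ωB97M-V/def2-TZVP//B3LYP-D3(BJ)/def2-SVP in the gas phase and a 23.5 kcal/mol barrier in free energy (low modes after Grimme, 1 M) above the reactant at its lowest located minimum at ωB97M-V/def2-TZVP//B3LYP-D3(BJ)/def2-SVP in the gas phase.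

From where should the count begin? So far every barrier has started from the reactant at its lowest located minimum. The minimum at the reactant end of the path is a starting point of its own, and from it the calculation reports a 22.6 kcal/mol barrier in electronic energy above the minimum at the reactant end of the path at ωB97M-V/def2-TZVP//B3LYP-D3(BJ)/def2-SVP in the gas phase.

Where does the step lead? The path ends with a reaction energy of 3.4 kcal/mol in electronic energy between the minima at the two ends of the path at ωB97M-V/def2-TZVP//B3LYP-D3(BJ)/def2-SVP in the gas phase. The path also carries a reaction energy of 5.4 kcal/mol in electronic energy between the minima at the two ends of the path at B3LYP-D3(BJ)/def2-SVP in the gas phase. Last comes a reaction energy of 10.6 kcal/mol in electronic energy between the separate, relaxed molecules of the two sides at ωB97M-V/def2-TZVP//B3LYP-D3(BJ)/def2-SVP in the gas phase. The blind forecast of 8.0 kcal/mol for the reaction energy in electronic energy between the separate, relaxed molecules of the two sides at ωB97M-V/def2-TZVP//B3LYP-D3(BJ)/def2-SVP in the gas phase came out 2.6 kcal/mol too low.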